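The bromine of `Brc1ccc[n:1]c1` stands on a ring carbon separated from the ring nitrogen N1 by a single ring carbon. In `[O:2]=[C:3]([O:6][OH:8])c1ccc(Cl)cc1` the carbon C3 holds the double-bonded oxygen O2 and the single-bonded oxygen O6. O6 is joined to O8, and O8 bears the hydrogen H8, so O8 is the terminal oxygen of the peroxide chain. C3 is attached to a benzene ring, with a chlorine para to C3.

The reaction as drawn is `Brc1ccc[n:1]c1.Clc1ccc([C:3](=[O:2])[O:6][OH:8])cc1>>Brc1ccc[n+:1]([O-:8])c1.Clc1ccc([C:3]([OH:2])=[O:6])cc1`. The step drawn here, read from left to right, is an oxidation of a pyridine at nitrogen to its N-oxide by a peracid. Two bonds form, N1-O8 and H8-O2, and two break, O8-H8 and O8-O6. As drawn, C3-O2 drops to a single bond and O6-C3 rises to a double bond. On the right, N1 carries a formal positive charge and O8 a formal negative charge.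

The forecaster reasoned that the attack of N1 on O8, the cleavage of O8-O6 and the shift of H8 would pass through one transition state with no intermediate. It reasoned that the bromine should make N1 a weaker donor and raise the barrier. The forecaster judged that the chlorine should make O8 more electrophilic and lower the barrier, and it concluded that the two effects would largely offset. The forecaster argued that the attack of N1 should break O8-O6 first. It reasoned that O2 would become basic as the carboxylate developed, and that H8 would then move to O2. The forecaster expected a central transition state.

For the energies, the level is B3LYP-D3(BJ)/def2-SVP in the gas phase and the energies are given in electronic energy, unless something else is named; a barrier is counted from the complex of the two partners. The charges are IAO charges and the bond orders are of Wiberg's kind, in the IAO basis.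

Along the path the atoms to watch are N1, O8 and H8. 4% into the stretch of the path in which the bonds change, the electronic energy at B3LYP-D3(BJ)/def2-SVP in the gas phase stands at 17.1 kcal/mol above the complex of the two partners; N1-O8 is 2.15 Å long (bond order 0.12), H8-O2 is 1.74 Å long (0.10), O8-H8 is 0.99 Å long (0.74), O8-O6 is 1.53 Å long (0.85).

Where does the transition state lie? The transition state comes at 44% of the stretch of the path in which the bonds change. The blind forecast that the transition state would be central does not hold: the four forming and breaking bonds have made 29% of their change in bond order at the transition state, on average: by that measure (under 40% early, over 60% late) it is early; where it lies on the way, in per cent of the stretch, is another measure.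

How high is the climb? The calculation gives a barrier in electronic energy above the complex of the two partners at ωB97M-V/def2-TZVP//B3LYP-D3(BJ)/def2-SVP in the gas phase that comes to 30.6 kcal/mol. Beside it stands a barrier in electronic energy above the complex of the two partners at B3LYP-D3(BJ)/def2-SVP in the gas phase that comes to 25.3 kcal/mol. The blind forecast of 18.0 kcal/mol for the barrier in electronic energy above the complex of the two partners at B3LYP-D3(BJ)/def2-SVP in the gas phase was 7.3 kcal/mol too low.

Do the bonds change together or one after the other? The blind forecast that the path would run in one stage holds: along the path the bonds change in one stage. As to the sequence of O8-O6 and H8-O2, the forecast that O8-O6 would change before H8-O2 along the path holds: along the path H8-O2 lags behind O8-O6. O8-O6 is half changed at 41% of the stretch of the path in which the bonds change, and H8-O2 is half changed at 83% of that stretch.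

The bonds to read beyond the transition state are N1-O8 and O8-O6. 49% into the stretch of the path in which the bonds change, the electronic energy at B3LYP-D3(BJ)/def2-SVP in the gas phase stands at 25.1 kcal/mol above the complex of the two partners; N1-O8 is 1.77 Å long (bond order 0.54), H8-O2 is 1.58 Å long (0.18), O8-H8 is 1.02 Å long (0.68), O8-O6 is 1.92 Å long (0.40).

The point at 49% of that stretch is not the path's end: its energy stands 54.6 kcal/mol above the minimum at the product end of the path. The step has a reaction energy of -29.5 kcal/mol in electronic energy between the minima at the two ends of the path at B3LYP-D3(BJ)/def2-SVP in the gas phase.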